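`[H]/N=[CH:9]\[NH:5][C:3](O)=[O:1]>>[H]/N=[CH:9]\[O:1]/[C:3](O)=[N:5]/[H]`

On the way to the transition state, is it the nitrogen between the formimidoyl carbon and the carboxyl carbon whose charge changes by the greatest amount toward the negative?

The reactant is a carbamic acid whose nitrogen bears a formimidoyl group. In the product that group sits on what was the carbonyl oxygen, and the carboxyl carbon is drawn with a double bond to nitrogen. C9-O1 forms and N5-C9 breaks, and the reacting atoms close a ring of four at the transition state.

Atom by atom, the IAO charge, at B3LYP-D3(BJ)/def2-SVP, in e at the reactant end of the path, then at the transition state, then at the product end: C9 0.12, 0.24, 0.22; N5 -0.34, -0.50, -0.53; C3 0.59, 0.56, 0.52; O1 -0.49, -0.48, -0.34.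

N5 is the carbamate nitrogen, drawn with one hydrogen and placed between the two carbons. In the calculation, among the labelled atoms N5 has become more negative by 0.16 e on the way to the transition state, more than any other.

C9 is the formimidoyl carbon, which keeps its hydrogen and its double bond to the outer imine nitrogen on both sides of the arrow. For this atom, on the way to the transition state C9 has become more positive by 0.12 e: the largest such shift among the labelled atoms.

Once more in the order reactant end of the path, transition state, product end, the bonds that change have these Wiberg orders (IAO basis, at B3LYP-D3(BJ)/def2-SVP): C9-O1 0.01, 0.43, 0.96; N5-C9 1.06, 0.41, 0.01; N5-C3 1.13, 1.50, 1.82; C3-O1 1.69, 1.28, 0.99.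

N5-C9 is the single bond from the carbamate nitrogen to the migrating carbon, and C9-O1 is the new link of that carbon to the former carbonyl oxygen. The computed orders show that of the bonds that form or break, N5-C9, which breaks, has come furthest at the transition state, 62% of its change in bond order, and C9-O1, which forms, least, 45%.

The transition state has a single imaginary frequency of 569i cm-1; the stretching of the two forming and breaking bonds in that mode is shared about evenly: N5-C9 51%, C9-O1 49%.

Reactant end of the path, transition state, product end: in that order, the sum of the Wiberg orders of the changing bonds that end at one atom: N5 (N5-C9 and N5-C3): 2.19, 1.91, 1.83, the transition state's neither the lowest nor the highest of the three by as much as 0.10; C9 (C9-O1 and N5-C9): 1.07, 0.84, 0.97, the transition state's the lowest of the three.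

For the passage of the formimidoyl group from nitrogen to oxygen the calculation gives a barrier in electronic energy above the minimum at the reactant end of the path at ωB97M-V/def2-TZVP//B3LYP-D3(BJ)/def2-SVP in the gas phase that comes to 57.3 kcal/mol.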